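I start with the two molecules as drawn, `CO/[CH:6]=[CH:3]/[CH:2]=[CH:9]/C` and `FC(F)(F)[CH:4]=[O:7]`. The first is a chain of four carbons, C6, C3, C2 and C9, with alternating double bonds. C6 carries a methoxy group. C9 carries a methyl group. The second is an aldehyde. Its carbonyl carbon C4 bears a trifluoromethyl group and is doubly bonded to O7.

Now the product, `CO[C@@H:6]1[CH:3]=[CH:2][C@H:9](C)[C@@H:4](C(F)(F)F)[O:7]1`. It holds a six-membered ring with one oxygen in it. I go through the bonds one by one. C9-C4 forms. C6-O7 forms. Two bonds form, and both join the chain ends to the carbonyl group. C2-C3 rises to a double bond. C9-C2 drops to a single bond. C3-C6 drops to a single bond. C4-O7 drops to a single bond. Nothing breaks outright.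

At the saddle point the reacting atoms form a ring of six atoms, and the approach is exo. The saddle point and the minima on both sides were optimised at B3LYP-D3(BJ)/def2-SVP. All other levels are single points on those structures.

What is open? How high is the barrier at the geometry's own level? How does the number differ at each of the other four levels?

I fix the convention: what follows is electronic energy at B3LYP-D3(BJ)/def2-SVP in the gas phase wherever nothing else is named, with each barrier counted from the separated molecules.

The shifts come before the barriers. I take one family of levels, then the next. In the calculation, going from B3LYP-D3(BJ)/def2-SVP to M06-2X/6-31G(d)//B3LYP-D3(BJ)/def2-SVP, in electronic energy in the gas phase, raises the barrier, counted from the separated molecules, by 3.1 kcal/mol. With the other basis set of that family, going from B3LYP-D3(BJ)/def2-SVP to M06-2X/def2-TZVP//B3LYP-D3(BJ)/def2-SVP, in electronic energy in the gas phase, raises the barrier, counted from the separated molecules, by 7.3 kcal/mol. Now the second family. Here going from B3LYP-D3(BJ)/def2-SVP to ωB97X-D/def2-SVP//B3LYP-D3(BJ)/def2-SVP, in electronic energy in the gas phase, raises the barrier, counted from the separated molecules, by 4.2 kcal/mol. For the remaining level, going from B3LYP-D3(BJ)/def2-SVP to ωB97X-D/6-311+G(d,p)//B3LYP-D3(BJ)/def2-SVP, in electronic energy in the gas phase, raises the barrier, counted from the separated molecules, by 6.4 kcal/mol.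

Then the barriers themselves. My starting value is a 5.1 kcal/mol barrier in electronic energy above the separated molecules at B3LYP-D3(BJ)/def2-SVP in the gas phase. The single points yield an 8.2 kcal/mol barrier in electronic energy above the separated molecules at M06-2X/6-31G(d)//B3LYP-D3(BJ)/def2-SVP in the gas phase. Next stands a 12.4 kcal/mol barrier in electronic energy above the separated molecules at M06-2X/def2-TZVP//B3LYP-D3(BJ)/def2-SVP in the gas phase. After it I note a 9.3 kcal/mol barrier in electronic energy above the separated molecules at ωB97X-D/def2-SVP//B3LYP-D3(BJ)/def2-SVP in the gas phase. The list closes with an 11.5 kcal/mol barrier in electronic energy above the separated molecules at ωB97X-D/6-311+G(d,p)//B3LYP-D3(BJ)/def2-SVP in the gas phase.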